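`O=[C:10]1[O:4][C@H:7]2[CH:9]=[CH:1][C@:11]1(C(F)(F)F)[C:2](C1CC1)=[CH:5]2`

C11 is a quaternary bridgehead carbon that bears the trifluoromethyl group and is bonded to C10, the carbonyl carbon of the lactone bridge. Next to C11 stands C2, which carries the cyclopropyl ring and a double bond to C5. At the other end of the bridge, C7 carries one hydrogen and is bonded to the ring oxygen O4, with C9 and C5 as its carbon neighbours. The reaction as drawn is `O=[C:10]1[O:4][C@H:7]2[CH:9]=[CH:1][C@:11]1(C(F)(F)F)[C:2](C1CC1)=[CH:5]2>>O=[C:10]=[O:4].FC(F)(F)[c:11]1[cH:1][cH:9][cH:7][cH:5][c:2]1C1CC1`.

The step drawn here, read from left to right, is a retro-Diels-Alder loss of carbon dioxide from the bicyclic adduct of a 2-pyrone and an alkyne.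

Two bonds break, C11-C10 and C7-O4, and none forms. C10 and O4 leave with the carbonyl oxygen as carbon dioxide, and the six ring carbons remain as a benzene ring.

From the structures one would expect C7-O4 to lengthen first and C11-C10 to follow. The forecaster reasoned that the diene next to C7 could spread positive character there. It argued that O4 would be stabilised as the end of an incipient carboxylate on C10. It thought that the trifluoromethyl group would make positive character on C11 unfavourable. The forecaster concluded that the cleavage would have one barrier and no intermediate. The forecaster reasoned that a strongly exothermic step should have its transition state before the midpoint, but that stretching two bonds at once should keep it from being very early; it judged the transition state central. The forecaster thought that losing carbon dioxide from such a lactone would demand thermal activation, and it guessed a height for the barrier on those grounds.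

Barriers are counted from the minimum at the reactant end of the path; unless something else is named they are given in electronic energy, in the gas phase, at B3LYP-D3(BJ)/def2-SVP. Bond orders are Wiberg bond orders in the IAO basis and charges are IAO charges.

The two bonds to look at are C11-C10 and C7-O4: at 5% of the stretch of the path in which the bonds change the electronic energy at B3LYP-D3(BJ)/def2-SVP in the gas phase is 4.6 kcal/mol above the minimum at the reactant end of the path, with C11-C10 at 1.61 Å (bond order 0.84), C7-O4 at 1.61 Å (0.79).

Where on the path is the transition state? The transition state lies at 35% of the stretch of the path in which the bonds change.

For C11-C10 and C7-O4 at the saddle point, the calculation finds that at 35% of the stretch of the path in which the bonds change the electronic energy at B3LYP-D3(BJ)/def2-SVP in the gas phase is 14.2 kcal/mol above the minimum at the reactant end of the path, with C11-C10 at 1.79 Å (bond order 0.62), C7-O4 at 1.92 Å (0.44). The blind forecast that the transition state would be central does not hold: judged by how far the bond changes have come, the transition state is early.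

How many stages does the path run through? The forecast that the path would run in one stage holds: the path has a single stage.

Do C7-O4 and C11-C10 change together or one after the other? C7-O4 is further along than C11-C10 at the transition state. For C7-O4 in particular, C7-O4 reaches half of its change at 35% of the stretch of the path in which the bonds change. For C11-C10, C11-C10 reaches half of its change at 50% of that stretch. The blind forecast that C7-O4 would change before C11-C10 along the path has the numbers leaning in its favour: they put C7-O4 ahead, though not by enough on every measure for a firm call.

How high is the climb to the saddle point? The calculation gives a barrier of 19.1 kcal/mol in electronic energy above the minimum at the reactant end of the path at ωB97M-V/def2-TZVP//B3LYP-D3(BJ)/def2-SVP in the gas phase. Along the path itself the climb comes out as a barrier of 14.2 kcal/mol in electronic energy above the minimum at the reactant end of the path at B3LYP-D3(BJ)/def2-SVP in the gas phase. The blind forecast of 30.0 kcal/mol for the barrier in electronic energy above the minimum at the reactant end of the path at B3LYP-D3(BJ)/def2-SVP in the gas phase lies 15.8 kcal/mol over the calculated value.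

Finally, the point at 35% of the stretch of the path in which the bonds change is not the path's end: its energy stands 68.2 kcal/mol above the minimum at the product end of the path. The calculation finds a reaction energy of -54.0 kcal/mol in electronic energy between the minima at the two ends of the path at B3LYP-D3(BJ)/def2-SVP in the gas phase.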